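`COC(=O)[N-:1]/[N+:4](C)=[N:6]/C.COC(=O)[CH:7]=[CH2:8]>>COC(=O)[N:1]1[N:4](C)[N:6](C)[CH2:8][C@@H:7]1C(=O)OC`

`COC(=O)[N-:1]/[N+:4](C)=[N:6]/C.N#CC[CH:7]=[CH2:8]>>COC(=O)[N:1]1[N:4](C)[N:6](C)[CH2:8][C@H:7]1CC#N`

One class holds both reactions shown: taken from left to right as drawn, either one is a 1,3-dipolar cycloaddition of an azimine to an alkene.

One group is changed between the two reactions: the methoxycarbonyl member carries a methoxycarbonyl group on C7, and the cyanomethyl member carries a cyanomethyl group on that atom. On the left-hand side of each reaction stand two separate molecules. One is the same azimine in both members, a chain of three nitrogens, N1, N4 and N6: N1 bears a methoxycarbonyl group and a formal negative charge, N4 bears a methyl group and a formal positive charge, and N6 bears a methyl group and is double-bonded to N4. The other is a terminal alkene, with C8 as its methylene end and C7 as the substituted carbon. On the right-hand side of each reaction stands a single molecule, a saturated five-membered ring of N1, N4, N6, C8 and C7, with no formal charges. Two bonds form, N6-C8 and N1-C7, and these close the ring. The double bonds N6-N4 and C8-C7 are gone: each drops to a single bond. The changed group sits directly on C7, an atom whose bonds change, on both sides of each reaction. In the methoxycarbonyl member the carbonyl carbon of the group is bonded to C7. In the cyanomethyl member a methylene carbon is bonded to C7, and the cyano group stands one carbon away from that atom.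

The reaction energies compared are electronic ones, from the single level B3LYP-D3(BJ)/def2-SVP; for both members the reaction energy is taken between the separate, relaxed molecules of the two sides, right-hand side less left-hand side; which member has the lower, that is the more negative, reaction energy is said only for differences above 1.0 kcal/mol; the same structures, those optimised in the gas phase, are used in both media.

The reaction energies in the gas phase are -46.7 kcal/mol (the methoxycarbonyl member) and -47.9 kcal/mol (the cyanomethyl member); the cyanomethyl member's reaction energy is the lower of the two, by 1.2 kcal/mol.

Taken in a conductor-like polarizable continuum model of acetonitrile, the reaction energy is -40.4 kcal/mol in the methoxycarbonyl member's case and -40.7 kcal/mol in the cyanomethyl member's; neither is named as the lower, since 0.3 kcal/mol is too close to call.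

The cyanomethyl member's reaction energy less the methoxycarbonyl member's equals the energy of an exchange on paper, in which the cyanomethyl member's reaction runs forwards and the methoxycarbonyl member's backwards.

The step from the gas phase to the conductor-like model of acetonitrile changes the reaction energy of the methoxycarbonyl member by +6.3 kcal/mol and that of the cyanomethyl member by +7.2 kcal/mol; the difference was -1.2 kcal/mol and becomes -0.3 kcal/mol: a change of 0.9 kcal/mol.

The count for this class covers 289 pairs built from 214 reactions: one reaction energy shifts by 6.1 kcal/mol and a pair's difference by 1.0 kcal/mol (median sizes); in eight pairs out of ten the difference changes by 1.7 kcal/mol at most; for the 224 pairs that can be ranked in the gas phase, the ranking in the conductor-like model of acetonitrile is the same in 193, reversed in 1 and too close to call in 30; this pair is part of that count.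

On a further pair from this class, no correction is applied: the difference in the gas phase is taken over in the conductor-like model of acetonitrile, and eight times out of ten that misses by 1.7 kcal/mol or less; in 193 of the 224 ranked pairs the lower member stays the same; single reaction energies are shifted at least twice as much, 6.1 kcal/mol against 1.0 kcal/mol in the median; what is measured is the change of medium, not the error of the continuum model.

For this pair the rule is off by 0.9 kcal/mol, a miss within the 1.7 kcal/mol that covers eight pairs in ten; the cyanomethyl member lies lower in the gas phase, while in the conductor-like model of acetonitrile no lower member can be named.

How often such an estimate holds was counted on some computed cases of the class; for further cases it may hold less often.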